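`CC(=O)Oc1cccc[c:3]1[O:5]/[C:1](C)=[N:6]/C`

The reacting carbon C3 belongs to a benzene ring; it carries O5, and the ring carbon next to it carries an acetate ester group, bound through its own oxygen. O5 links C3 to C1, and C1 bears a methyl group and a double bond to N6, which bears a methyl group of its own. The step as drawn is `CC(=O)Oc1cccc[c:3]1[O:5]/[C:1](C)=[N:6]/C>>CC(=O)Oc1cccc[c:3]1[N:6](C)[C:1](C)=[O:5]`. The step drawn here, read from left to right, is a Chapman rearrangement.

The reactant `C/[N:6]=[C:1](\C)[O:5][c:3]1ccccc1OC(C)=O` is an imidate whose benzene ring has substituents on two adjacent carbons, and the other four ring carbons carry hydrogen alone. The four reacting atoms form an unbranched chain in the order C3, O5, C1, N6, and the two ends of that chain, C3 and N6, are the atoms that become bonded. Neither O5, C1 nor N6 carries a hydrogen, and no hydrogen changes place in the step. Neither side carries a formal charge, and the two molecules are isomers. One bond forms and one breaks: C3-N6 forms, and C3-O5 breaks. O5-C1 rises to a double bond, and C1-N6 drops to a single bond. None of the bonds of the acetate ester group changes. The product `CC(=O)Oc1cccc[c:3]1[N:6](C)[C:1](C)=[O:5]` is a tertiary amide: N6 now bears the ring carbon C3, the carbonyl carbon C1 and its methyl group, and O5 is the carbonyl oxygen on C1, which keeps its methyl group.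

On geometries from B3LYP-D3(BJ)/def2-SVP throughout: electronic energies in the gas phase, with barriers from the reactant at its lowest located minimum. From B3LYP-D3(BJ)/def2-SVP to ωB97M-V/def2-TZVP this step's barrier goes from 39.7 kcal/mol to 40.0 kcal/mol: by +0.3 kcal/mol. Among the 117 steps of its class computed alike the median move is +0.3 kcal/mol; between -0.8 kcal/mol and +1.3 kcal/mol lie eight of ten: this step lies inside that span. A small median move, +0.3 kcal/mol: what counts on a next step of this class computed alike is the allowance, 1.1 kcal/mol around the barrier at B3LYP-D3(BJ)/def2-SVP with the median added: it held in eight of ten or more of these steps. For this step too the sum came within the allowance: 40.0 kcal/mol, 0.0 kcal/mol from its barrier at ωB97M-V/def2-TZVP; taken as it is, the barrier at B3LYP-D3(BJ)/def2-SVP misses that at ωB97M-V/def2-TZVP by 0.3 kcal/mol; this step is one of the 117 steps counted.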